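In the reaction `C[C:5](C)=[C:2](O)/[C:4](N)=[CH:9]\N>>C[C:5]1(C)[C:2](O)=[C:4](N)[C@H:9]1N`, C5 carries two methyl groups and C9, at the other end of the chain, carries an amino group and a hydrogen. Between them stand C2 with its hydroxyl group and C4 with a second amino group. As drawn, the open chain has two carbon-carbon double bonds, one between C5 and C2 and one between C4 and C9, and these are joined through the single bond C2-C4.

Which bonds must change? C5-C9 forms, a new bond between the two ends of the chain. C2-C5 drops to a single bond, C4-C9 drops to a single bond, and C2-C4 rises to a double bond. The product holds a four-membered ring. Its hydroxyl and amino groups stay on C2 and C4, and C9 keeps its amino group and its hydrogen and is drawn as a stereocentre. No bond to oxygen or nitrogen changes, and no hydrogen moves.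

What kind of event should this be? From the structures one would expect a four-electron electrocyclic ring closure, with C5 and C9 twisting toward each other as the two double bonds shift inward. The forecaster reasoned that such a closure would be a single concerted event with one transition state and no intermediate. It reasoned that the closure would run uphill because a four-membered ring should be less stable than the conjugated open chain, and it expected the transition state to sit late as a result. The forecaster judged that the generic cost of such a closure would be offset in part by the hydroxyl and amino groups and by the two methyl groups. It reasoned from that balance to one figure for the barrier.

What footing do the numbers stand on? Energies are given in electronic energy at B3LYP-D3(BJ)/def2-SVP in the gas phase, unless something else is named, and a barrier is counted from the minimum at the reactant end of the path. The bond orders are of Wiberg's kind, in the IAO basis.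

How far apart do the two ends of the chain stand on the way up? The atoms to look at are C5 and C9. 51% into the stretch of the path in which the bonds change, the electronic energy at B3LYP-D3(BJ)/def2-SVP in the gas phase stands at 49.6 kcal/mol above the minimum at the reactant end of the path; C5-C9 is 2.33 Å long (bond order 0.40).

Where along the path is the saddle point? The transition state comes at 57% of the stretch of the path in which the bonds change. The blind forecast that the transition state would be late does not hold: judged by how far the bond changes have come, the transition state is central.

How high is that saddle point? The climb along the path amounts to a barrier in electronic energy above the minimum at the reactant end of the path at B3LYP-D3(BJ)/def2-SVP in the gas phase that comes to 50.1 kcal/mol. Beside it stands a barrier in electronic energy above the minimum at the reactant end of the path at ωB97M-V/def2-TZVP//B3LYP-D3(BJ)/def2-SVP in the gas phase that comes to 51.2 kcal/mol. The blind forecast of 38.0 kcal/mol for the barrier in electronic energy above the minimum at the reactant end of the path at B3LYP-D3(BJ)/def2-SVP in the gas phase came out 12.1 kcal/mol too low.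

What does the far side of the saddle point show? The same two atoms, C5 and C9, are again the place to look. 74% into the stretch of the path in which the bonds change, the electronic energy at B3LYP-D3(BJ)/def2-SVP in the gas phase stands at 46.1 kcal/mol above the minimum at the reactant end of the path; C5-C9 is 2.05 Å long (bond order 0.67). The point at 74% of that stretch is not the path's end: its energy stands 31.1 kcal/mol above the minimum at the product end of the path. The calculation gives a reaction energy of 15.0 kcal/mol in electronic energy between the minima at the two ends of the path at B3LYP-D3(BJ)/def2-SVP in the gas phase.

How many stages does the path have? The blind forecast that the path would run in one stage holds: the path has a single stage.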